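Take the two molecules as drawn, and look at what sits on the reacting atoms: `C[C:9](C)=[N+:4]=[N-:2].O=[N+]([O-])c1cccc(C[C:3]#[CH:6])c1>>C[C:9]1(C)[N:4]=[N:2][CH:6]=[C:3]1Cc1cccc([N+](=O)[O-])c1`. On the left, C9 carries two methyl groups and is joined to N4, and N4 is joined in turn to the end nitrogen, N2. On the right, C6 is the open end of the triple bond and carries its hydrogen. C3, its neighbour, carries a methylene group, and that methylene leads to a benzene ring with a nitro group in the meta position.

What must change? C9-C3 forms and N2-C6 forms, so a five-membered ring closes in the product. C9-N4 drops to a single bond, and C3-C6 is drawn triple on the left and double on the right. As drawn, from left to right, this step is a 1,3-dipolar cycloaddition of a diazo compound to an alkyne.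

The saddle point and the minima on both sides were optimised at B3LYP-D3(BJ)/def2-SVP in the gas phase. At that saddle point, the reacting atoms C9, C3, C6, N2 and N4 form a ring of five atoms. So how high is the saddle point, and how much does the number differ from level to level? What follows is electronic energy at B3LYP-D3(BJ)/def2-SVP in the gas phase, with each barrier counted from the separated molecules, wherever nothing else is named. For this step the calculation gives a 9.4 kcal/mol barrier at B3LYP-D3(BJ)/def2-SVP in the gas phase, in electronic energy, above the separated molecules. And for the whole step, from the separate molecules to the ring? Here you have a -57.2 kcal/mol reaction energy at B3LYP-D3(BJ)/def2-SVP in the gas phase, in electronic energy, between the separate, relaxed molecules of the two sides.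

Now keep those geometries and go from one name to the next. Single points on the same geometries give you a 17.6 kcal/mol barrier at B3LYP/6-31G(d)//B3LYP-D3(BJ)/def2-SVP in the gas phase, in electronic energy, above the separated molecules. For the whole step, these geometries yield a -51.4 kcal/mol reaction energy at B3LYP/6-31G(d)//B3LYP-D3(BJ)/def2-SVP in the gas phase, in electronic energy, between the separate, relaxed molecules of the two sides. How does that barrier stand against the geometry's own level? From B3LYP-D3(BJ)/def2-SVP to B3LYP/6-31G(d)//B3LYP-D3(BJ)/def2-SVP the barrier, counted from the separated molecules, rises by 8.2 kcal/mol; both barriers are in electronic energy in the gas phase.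

What comes next, with the basis set of the geometry's own level kept? On the same geometries you find a 12.3 kcal/mol barrier at ωB97X-D/def2-SVP//B3LYP-D3(BJ)/def2-SVP in the gas phase, in electronic energy, above the separated molecules, and beside it stands a -63.6 kcal/mol reaction energy at ωB97X-D/def2-SVP//B3LYP-D3(BJ)/def2-SVP in the gas phase, in electronic energy, between the separate, relaxed molecules of the two sides. From B3LYP-D3(BJ)/def2-SVP to ωB97X-D/def2-SVP//B3LYP-D3(BJ)/def2-SVP the barrier, counted from the separated molecules, rises by 2.9 kcal/mol; both barriers are in electronic energy in the gas phase.

One name remains: what do you find when that functional stays and the basis set changes? On the same geometries the calculation has a 12.4 kcal/mol barrier at ωB97X-D/6-311+G(d,p)//B3LYP-D3(BJ)/def2-SVP in the gas phase, in electronic energy, above the separated molecules. The whole step comes out as a -61.8 kcal/mol reaction energy at ωB97X-D/6-311+G(d,p)//B3LYP-D3(BJ)/def2-SVP in the gas phase, in electronic energy, between the separate, relaxed molecules of the two sides. From B3LYP-D3(BJ)/def2-SVP to ωB97X-D/6-311+G(d,p)//B3LYP-D3(BJ)/def2-SVP the barrier, counted from the separated molecules, rises by 3.0 kcal/mol; both barriers are in electronic energy in the gas phase.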